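We start with the step drawn across the board: `[CH:9]#[N+:1][CH2-:5].c1ccc(C[CH:2]=[CH2:7])cc1>>c1ccc(C[C@@H:2]2[CH2:5][N:1]=[CH:9][CH2:7]2)cc1`. The forecaster thought of a high-lying, electron-rich dipole meeting an alkene with nothing to activate or polarize it. As drawn, from left to right, this step is a 1,3-dipolar cycloaddition of a nitrile ylide to an alkene. Partner A is `[CH:9]#[N+:1][CH2-:5]`, which bears N1, C5 and C9, and partner B is `[CH2:7]=[CH:2]Cc1ccccc1`, which bears C2 and C7. Reading the drawing, C9-C7 forms and C5-C2 forms. The product is drawn with a five-membered ring that holds one nitrogen and four carbons, and a benzyl group stands on one of those carbons.

The forecaster reasoned that the filled orbital of partner A would pair with the empty orbital of partner B. It expected the largest coefficient of that filled orbital to sit at C5, which is probably a mistake, as in this nitrile ylide the largest one is usually placed on the nitrile carbon, C9. It judged that the benzyl group would be no real obstacle at C2, since its phenyl ring would stand one methylene away from that carbon. The forecaster concluded that C5-C2 should be the shorter forming bond at the saddle point and that C9-C7 should be the longer one. The forecaster argued that so reactive a dipole and so strongly exothermic a step should give a saddle point close to the reactants. It expected both forming bonds to be still long there, and it judged the transition state to be early. For the height, the forecaster assumed that the intrinsic electronic cost would be small. It reasoned that counting from the complex would add some free energy for freezing the relative motions of the partners and the rotation of the benzyl arm.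

Now we turn to the optimised structures. Along the reaction coordinate, the path runs in one stage. We take the two new bonds in turn at the saddle point. The calculation finds C9-C7 measuring 2.39 Å at the transition state, and the forecast of 2.45 Å for C9-C7 is 0.06 Å longer than the calculated value and counts as a hit. The companion bond shows C5-C2 measuring 2.47 Å. The forecast of 2.25 Å for C5-C2 is 0.22 Å shorter than the calculated value. C5-C2 at the transition state, 2.47 Å, is longer than C9-C7, 2.39 Å. The forecast that C5-C2 would be the shorter forming bond does not hold. For scale, the finished bonds show C9-C7 measuring 1.51 Å at the product end of the path and C5-C2 measuring 1.55 Å.

Next comes the electronic side of the saddle point. The bond orders are of Wiberg's kind, in the IAO basis and the charges are IAO charges, at B3LYP-D3(BJ)/def2-SVP. Here we read C9-C7 with a bond order of 0.26 at the transition state and C5-C2 with a bond order of 0.25. Inside the partners we find C7-C2 with a bond order of 1.67 and N1-C5 with a bond order of 1.45. C9-C7 stands at 26% of its change in bond order, and C5-C2 stands at 25% of its change in bond order. The pair carries a synchronicity of 0.99 at the transition state, and at the transition state, C9-C7 and C5-C2 are about equally far along. On average the two forming bonds stand at 26% of their change in bond order at the transition state. On the position of the saddle point along the path, the blind forecast that the transition state would be early holds: the saddle point is early.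

Electrons also shift between the two molecules on the board. Partner A has given up 0.08 e of charge at the transition state, and partner B has taken up 0.08 e of charge at the transition state. On the frontier orbitals, the gap from the HOMO of partner A to the LUMO of partner B at B3LYP-D3(BJ)/def2-SVP, 5.5 eV, is smaller than the gap from the HOMO of partner B to the LUMO of partner A at B3LYP-D3(BJ)/def2-SVP, 6.2 eV.

Now we need energies. The level is ωB97M-V/def2-TZVP//B3LYP-D3(BJ)/def2-SVP in the gas phase, the energies are given in free energy (harmonic, 1 M) and a barrier is counted from the complex of the two partners, unless something else is named. Reshaping the partners has its price, and the electronic distortion energy of partner A at B3LYP-D3(BJ)/def2-SVP in the gas phase, 11.7 kcal/mol, is larger than that of partner B, 4.7 kcal/mol. Against that price stands an electronic interaction energy of -10.5 kcal/mol between the two distorted partners at the transition state at B3LYP-D3(BJ)/def2-SVP in the gas phase. The step as a whole comes to a reaction energy of -63.0 kcal/mol in free energy (harmonic, 1 M) between the minima at the two ends of the path at ωB97M-V/def2-TZVP//B3LYP-D3(BJ)/def2-SVP in the gas phase. One measure of the climb is a 5.8 kcal/mol barrier in electronic energy above the separated molecules at B3LYP-D3(BJ)/def2-SVP in the gas phase. The measure we came for is a 15.9 kcal/mol barrier in free energy (harmonic, 1 M) above the complex of the two partners at ωB97M-V/def2-TZVP//B3LYP-D3(BJ)/def2-SVP in the gas phase. The blind forecast of 13.0 kcal/mol for the barrier in free energy (harmonic, 1 M) above the complex of the two partners at ωB97M-V/def2-TZVP//B3LYP-D3(BJ)/def2-SVP in the gas phase lies 2.9 kcal/mol under the calculated value.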